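The reactant `[H]/N=C1\[CH2:1][N:6]1[CH:5]=[O:3]` is a ring of three atoms: the methylene carbon C1, the nitrogen N6, and a carbon that carries an exocyclic imine group. N6 also bears a formyl group, made of C5 and its oxygen O3. The product `[H]/N=C1\[CH2:1][O:3][CH:5]=[N:6]1` is a ring of five atoms in which O3 has become a ring member between C5 and C1.

Which bonds must change can be read from the two drawings. C1-N6 breaks. C1-O3 forms. C5-N6 rises to a double bond, and C5-O3 drops to a single bond. The whole change is `[H]/N=C1/[N:6]([CH:5]=[O:3])[CH2:1]1>>[H]/N=C1/[N:6]=[CH:5][O:3][CH2:1]1`, and the reacting atoms C1, O3, C5 and N6 make up a ring of four atoms at the transition state.

What would one expect from the structures alone? The forecaster reasoned that the step is a substitution within one molecule at the methylene carbon, with the oxygen coming in and the nitrogen leaving. It reasoned that the leaving nitrogen could share its growing negative charge with the formyl group and the neighbouring imine group. The oxygen was thought to be a weak nucleophile that would reach C1 only awkwardly. The forecaster concluded that C1-N6 would stretch first and that C1-O3 would close only afterwards. The path should then run in two stages around a single saddle point, with a charge-separated region between them. The transition state was expected to be central. For the height, the forecaster argued that unsolvated charge separation should make the step costly, while it thought that opening the small ring and closing a ring of five would limit the cost.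

Two conventions come before the numbers. For the energies, barriers are counted from the minimum at the reactant end of the path; unless something else is named they are given in electronic energy, in the gas phase, at B3LYP-D3(BJ)/def2-SVP. For the bonds, by bond order is meant the Wiberg bond order in the IAO basis.

Where does the top of the path lie, and where do C1, N6 and O3 stand there? In the calculation, 40% into the stretch of the path in which the bonds change, the electronic energy at B3LYP-D3(BJ)/def2-SVP in the gas phase stands at 38.4 kcal/mol above the minimum at the reactant end of the path; C1-O3 is 2.40 Å long (bond order 0.20), C1-N6 is 2.10 Å long (0.52). On the position of this saddle point, the blind forecast that the transition state would be central does not hold: judged by how far the bond changes have come, the transition state is early.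

How high is the climb? The path's own value is a 38.4 kcal/mol barrier in electronic energy above the minimum at the reactant end of the path at B3LYP-D3(BJ)/def2-SVP in the gas phase. A single-point energy on the same geometries gives a 41.9 kcal/mol barrier in electronic energy above the minimum at the reactant end of the path at ωB97M-V/def2-TZVP//B3LYP-D3(BJ)/def2-SVP in the gas phase. Set against the path's own value, the blind forecast of 32.0 kcal/mol for the barrier in electronic energy above the minimum at the reactant end of the path at B3LYP-D3(BJ)/def2-SVP in the gas phase lies 6.4 kcal/mol under the calculated value.

Do the two bonds at C1 change one after the other? The blind forecast that C1-N6 would change before C1-O3 along the path holds: along the path C1-N6 changes before C1-O3.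

The next thing to look at is the product side of the saddle point, where the contact between oxygen and C1 is the one to watch. The computed path shows that 76% into the stretch of the path in which the bonds change, the electronic energy at B3LYP-D3(BJ)/def2-SVP in the gas phase stands at 16.8 kcal/mol above the minimum at the reactant end of the path; C1-O3 is 2.02 Å long (bond order 0.68), C1-N6 is 2.30 Å long (0.09).

What remains is the overall form of the path. The blind forecast that the path would run in two stages does not hold: the path runs in one stage.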